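`FC(F)(F)c1cccc[n:4]1.C[C:6]1(C(F)(F)F)[O:9][O:5]1`

Notes to self, straight from the drawing. N4 is the ring nitrogen of a pyridine: one of its two ring neighbours is a carbon bearing a trifluoromethyl group, the other a carbon bearing a hydrogen. On the other partner, C6 carries a methyl group and a trifluoromethyl group and is bonded to both O5 and O9, and those two oxygens are bonded to each other. The step as drawn: `FC(F)(F)c1cccc[n:4]1.C[C:6]1(C(F)(F)F)[O:9][O:5]1>>FC(F)(F)c1cccc[n+:4]1[O-:9].C[C:6](C(F)(F)F)=[O:5]`. As drawn, from left to right, this step is an oxidation of a pyridine at nitrogen to its N-oxide by a dioxirane.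

Left side, two molecules. The pyridine `FC(F)(F)c1cccc[n:4]1` is a six-membered ring of five carbons and one nitrogen. The dioxirane `C[C:6]1(C(F)(F)F)[O:9][O:5]1` is a three-membered ring of one carbon and two oxygens. Right side, also two molecules. The first, `[O-:9][n+:4]1ccccc1C(F)(F)F`, keeps the pyridine ring and has an oxygen on the nitrogen: N4 bears a formal plus charge and O9 a formal minus charge. The second, `C[C:6](=[O:5])C(F)(F)F`, is a ketone, trifluoroacetone, with C6 as its carbonyl carbon and O5 as its carbonyl oxygen.

Now the bonds. N4-O9 is the new bond. O9-O5 breaks, and O9-C6 breaks as well. O9 passes from the dioxirane to N4, where N4 is its one neighbour. O5-C6 rises to a double bond, and O5 has C6 as its one neighbour. C6 starts with four neighbours and ends with three.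

Each reaction energy is taken between the separate, relaxed molecules of the two sides; electronic energies in the gas phase are used throughout; the two levels differ in how the energy is computed, not in the structures: the geometries are those of B3LYP-D3(BJ)/def2-SVP. At B3LYP-D3(BJ)/def2-SVP this step's reaction energy is -30.9 kcal/mol; at ωB97M-V/def2-TZVP it is -23.6 kcal/mol; the shift is +7.3 kcal/mol. Within the class, over 36 counted steps, the same change of level shifts the reaction energy by +6.8 kcal/mol in the median, by +6.2 kcal/mol to +7.7 kcal/mol in eight of ten; this step, one of those counted, lies inside that span. On a further step of the class, add 6.8 kcal/mol to its reaction energy at B3LYP-D3(BJ)/def2-SVP to estimate the one at ωB97M-V/def2-TZVP, give or take 0.9 kcal/mol, as far as that span reaches from the median; the margin is on the shift between the two levels alone, not on how accurate either level is. On this step: -30.9 kcal/mol plus 6.8 kcal/mol gives -24.1 kcal/mol; at ωB97M-V/def2-TZVP the calculation gives -23.6 kcal/mol, 0.5 kcal/mol away, inside the margin; taken over unchanged, the value at B3LYP-D3(BJ)/def2-SVP would lie 7.3 kcal/mol from the one at ωB97M-V/def2-TZVP.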